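How high is the barrier for opening this ring, and how much does that number depend on the level of theory I pick?

The one bond that has to break in `C[C:7]1(C)[O:1][CH:8]=[C:6]1c1ccncc1>>C[C:7](C)=[C:6](c1ccncc1)[CH:8]=[O:1]` is O1-C7, and no bond has to form between atoms that were apart. Read the drawing with care: O1, C7, C6 and C8 make a four-membered ring, C7 carries two methyl groups, C6 carries the pyridine ring, and C8 carries one hydrogen. In the same step, O1-C8 rises to a double bond, C6-C7 rises to a double bond, and C8-C6 drops to a single bond.

The step drawn here, read from left to right, is a four-electron ring opening of a 2H-oxete.

Your question has two parts, then. How high is the saddle point between these structures, and how much energy separates the two ends of the step? And what do those two numbers come to at other levels?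

The saddle point and the minima on both sides were optimised at B3LYP-D3(BJ)/def2-SVP, and every other level below is a single point on those geometries. Here the level is B3LYP-D3(BJ)/def2-SVP in the gas phase, energies are told in electronic energy and a barrier is measured from the reactant at its lowest located minimum, save where something else is named.

Starting from `CC1(C)OC=C1c1ccncc1`, the calculation finds a 23.9 kcal/mol barrier above the reactant at its lowest located minimum, in electronic energy at B3LYP-D3(BJ)/def2-SVP in the gas phase. Going on to `CC(C)=C(C=O)c1ccncc1`, the step comes out with a -18.3 kcal/mol reaction energy between the reactant and the product, each at its lowest located minimum, in electronic energy at B3LYP-D3(BJ)/def2-SVP in the gas phase.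

Now keep the functional and swap the basis set. What does B3LYP-D3(BJ)/6-31G(d) make of the same structures? The saddle point here carries a 23.4 kcal/mol barrier above the reactant at its lowest located minimum, in electronic energy at B3LYP-D3(BJ)/6-31G(d)//B3LYP-D3(BJ)/def2-SVP in the gas phase. The two ends of the step come to a -18.6 kcal/mol reaction energy between the reactant and the product, each at its lowest located minimum, in electronic energy at B3LYP-D3(BJ)/6-31G(d)//B3LYP-D3(BJ)/def2-SVP in the gas phase. Set against B3LYP-D3(BJ)/def2-SVP, B3LYP-D3(BJ)/6-31G(d)//B3LYP-D3(BJ)/def2-SVP moves the barrier, counted from the reactant at its lowest located minimum, by 0.5 kcal/mol: the two values count as about the same; both barriers are in electronic energy in the gas phase.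

Next comes another functional, with the basis set kept. How high is the saddle point at PBE0-D3(BJ)/def2-SVP? On those geometries, the calculation yields a 27.7 kcal/mol barrier above the reactant at its lowest located minimum, in electronic energy at PBE0-D3(BJ)/def2-SVP//B3LYP-D3(BJ)/def2-SVP in the gas phase. The same pair of minima yields a -14.1 kcal/mol reaction energy between the reactant and the product, each at its lowest located minimum, in electronic energy at PBE0-D3(BJ)/def2-SVP//B3LYP-D3(BJ)/def2-SVP in the gas phase. Set against B3LYP-D3(BJ)/def2-SVP, PBE0-D3(BJ)/def2-SVP//B3LYP-D3(BJ)/def2-SVP raises the barrier, counted from the reactant at its lowest located minimum, by 3.8 kcal/mol; both barriers are in electronic energy in the gas phase.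

Then the functional stays and the basis set changes. What comes out at PBE0-D3(BJ)/def2-TZVP? For the saddle point, the same geometries yield a 26.5 kcal/mol barrier above the reactant at its lowest located minimum, in electronic energy at PBE0-D3(BJ)/def2-TZVP//B3LYP-D3(BJ)/def2-SVP in the gas phase. For the two ends, they yield a -14.4 kcal/mol reaction energy between the reactant and the product, each at its lowest located minimum, in electronic energy at PBE0-D3(BJ)/def2-TZVP//B3LYP-D3(BJ)/def2-SVP in the gas phase. Set against B3LYP-D3(BJ)/def2-SVP, PBE0-D3(BJ)/def2-TZVP//B3LYP-D3(BJ)/def2-SVP raises the barrier, counted from the reactant at its lowest located minimum, by 2.6 kcal/mol; both barriers are in electronic energy in the gas phase.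

What does ωB97X-D/6-311+G(d,p), with a different functional and a different basis set, give on these structures? The saddle point carries a 27.2 kcal/mol barrier above the reactant at its lowest located minimum, in electronic energy at ωB97X-D/6-311+G(d,p)//B3LYP-D3(BJ)/def2-SVP in the gas phase. Between the two ends stands a -16.8 kcal/mol reaction energy between the reactant and the product, each at its lowest located minimum, in electronic energy at ωB97X-D/6-311+G(d,p)//B3LYP-D3(BJ)/def2-SVP in the gas phase. Set against B3LYP-D3(BJ)/def2-SVP, ωB97X-D/6-311+G(d,p)//B3LYP-D3(BJ)/def2-SVP raises the barrier, counted from the reactant at its lowest located minimum, by 3.3 kcal/mol; both barriers are in electronic energy in the gas phase.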